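The four-membered lactam `C[N:8]1[C:3](=O)[CH2:2][C@@H:9]1c1ccncc1` carries a methyl group on its ring nitrogen N8. Two ring carbons stand next to N8. C3 is the carbonyl carbon, with its oxygen doubly bonded, and C9 carries one hydrogen and a six-membered ring holding one nitrogen, joined through the carbon para to that nitrogen. C9 is also the stereocentre of the molecule. C2 is a methylene carbon bonded to both C3 and C9. Four bonds make up the lactam ring: N8-C3, the amide bond, then C2-C3, C2-C9 and C9-N8. No atom of the reactant or the products bears a formal charge.

The reaction as drawn is `C[N:8]1[C:3](=O)[CH2:2][C@@H:9]1c1ccncc1>>C[N:8]=[C:3]=O.c1cc([CH:9]=[CH2:2])ccn1`. Read from left to right, it splits the ring across two opposite sides. C2-C3 breaks and C9-N8 breaks. Two bonds break, and none forms between atoms that were apart. The other two ring bonds remain, and each rises to a double bond: N8-C3 on one side, C2-C9 on the other. N8 and C3 leave as methyl isocyanate `C[N:8]=[C:3]=O`. In it N8 keeps its methyl group, and C3 keeps its oxygen and ends with double bonds to both oxygen and N8. C2 and C9 leave as the alkene `[CH2:2]=[CH:9]c1ccncc1`. In it C9 keeps its hydrogen and the six-membered ring, and C2 keeps both its hydrogens. The six-membered ring stays as drawn, and no hydrogen changes its carbon. C9 ends as an alkene carbon, so the stereocentre of the lactam is gone in the products. How high is the saddle point between the lactam and these two fragments?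

Each number in a solvent rests on single points at the gas-phase geometries, in electronic energy at B3LYP-D3(BJ)/def2-SVP, and is set against the gas phase; the barrier is counted from the minimum at the reactant end of the path; up to 0.5 kcal/mol counts as about the same. For this fragmentation the calculation finds a barrier of 51.1 kcal/mol in the gas phase. The path joins one molecule on the reactant side to two on the product side. With the conductor-like model, acetonitrile lowers the barrier by 0.7 kcal/mol; toluene lowers it by 0.4 kcal/mol: the second counts as about the same as in the gas phase. With SMD, acetonitrile lowers the barrier by 0.6 kcal/mol; toluene raises it by 0.4 kcal/mol: the second counts as about the same as in the gas phase. Between the conductor-like model and SMD the barrier differs most for toluene: by 0.8 kcal/mol, SMD's being the higher. The charges are IAO charges. The labelled atoms are the ring atoms of the lactam as drawn, C2, C3, N8 and C9: C2-C3 and C9-N8 break, and C2-C9 and N8-C3 each rise to a double bond. Signs aside, the labelled atoms bear 0.21 e more charge at the transition state than at the reactant end of the path. In every 100 steps computed alike whose labelled atoms bear over 0.10 e more charge, signs aside, at the transition state, acetonitrile in the conductor-like model lowers the barrier in 62, raises it in 17 and leaves it about the same in 21: this step belongs to the 62 with the lower barrier; in SMD acetonitrile lowers this step's barrier.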